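Question: for the addition `C=C[C:1]#[N+:8][O-:6].O=C/[CH:7]=[CH:4]/Cl>>C=C[C:1]1=[N:8][O:6][C@@H:7](C=O)[C@@H:4]1Cl`, what would somebody who sees only the structures say about the barrier, the lengths of the two new bonds and the place of the transition state on the path, and what does the calculation give?

The forecaster thought at once of a ring closure in which the three atoms C1, N8 and O6 add across the carbon-carbon double bond of the other molecule. The forecaster reasoned that the aldehyde group should pull density out of that double bond. It reasoned that C4 should then be the more electrophilic end, since C4 stands beta to the carbonyl group and bears the chlorine. The forecaster mistook C1 for the more nucleophilic end of the three-atom unit, though in a nitrile oxide that end is the oxygen, and it thought that the vinyl group on C1 would push the filled orbitals up a little. C1 was therefore expected to reach toward C4 early on, so the forecaster expected a short distance between them at the saddle point. The contact of O6 with C7 was expected to be the longer of the two, since the forecaster thought C7 would be reluctant to pyramidalize next to the aldehyde group. The forecaster argued that both new bonds should still stand beyond their final lengths at the saddle point, and its guess for the transition state was central. On the energy, the forecaster expected a small electronic barrier. It reasoned that counting from the bound pair and paying for the ordering of two molecules would push the free energy up to the value it guessed.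

Now the structures as drawn. For the names, partner A is `C=C[C:1]#[N+:8][O-:6]`, which bears C1, O6 and N8, and partner B is `O=C/[CH:7]=[CH:4]/Cl`, which bears C4 and C7. C1-C4 forms and O6-C7 forms, so a five-membered ring closes in the product `C=C[C:1]1=[N:8][O:6][C@@H:7](C=O)[C@@H:4]1Cl`. In the drawing C1-N8 drops to a double bond and C4-C7 drops to a single bond. At the transition state the reacting atoms form a ring of five atoms, and the aldehyde's carbonyl group is s-cis to the reacting C4-C7 double bond.

Geometry comes next. The optimised saddle point has a C1-C4 distance of 2.09 Å at the transition state. On this carbon-carbon contact, the forecast of 2.15 Å for C1-C4 came out 0.06 Å too long, which counts as a hit. The finished bond is reached with a C1-C4 distance of 1.51 Å at the product end of the path. For the contact of the oxygen atom, the same structure shows an O6-C7 distance of 2.35 Å at the transition state. The forecast of 2.45 Å for O6-C7 came out 0.10 Å too long, which counts as a hit. This bond ends with an O6-C7 distance of 1.44 Å at the product end of the path.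

How far has the bonding come at that geometry? A convention is needed here: charges are IAO charges and bond orders are Wiberg bond orders in the IAO basis, at B3LYP-D3(BJ)/def2-SVP. Among the bonds of the two molecules that give way, the calculation finds a C1-N8 bond order of 2.02 at the transition state, a C4-C7 bond order of 1.52 and an N8-O6 bond order of 1.43. For the new bonds, C1-C4 has covered 36% of the way to its product bond order, and O6-C7 has covered 21% of the way to its product bond order. Over both of them, the two forming bonds have made 29% of their change in bond order on average. Concerning the place of the saddle point on the path, the blind forecast that the transition state would be central does not hold: the saddle point is early.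

What passes between the two molecules on the way? In charge, partner A has given up 0.06 e of charge at the transition state. Bending the molecules costs energy, and a second convention is due: unless something else is named, an energy here is a free energy (low modes after Grimme, 1 atm) at ωB97M-V/def2-TZVP on geometries from B3LYP-D3(BJ)/def2-SVP in the gas phase, and a barrier is counted from the complex of the two partners. Reshaping takes 19.2 kcal/mol of electronic energy to distort partner A into its transition-state shape at B3LYP-D3(BJ)/def2-SVP in the gas phase. The other molecule needs 6.8 kcal/mol of electronic energy to distort partner B into its transition-state shape at B3LYP-D3(BJ)/def2-SVP in the gas phase. Against this stands an electronic interaction energy of -17.7 kcal/mol between the two distorted partners at the transition state at B3LYP-D3(BJ)/def2-SVP in the gas phase. The ring closure ends with a reaction energy in free energy (low modes after Grimme, 1 atm) between the minima at the two ends of the path at ωB97M-V/def2-TZVP//B3LYP-D3(BJ)/def2-SVP in the gas phase that comes to -35.2 kcal/mol.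

How high is the climb? Computed from the bound pair, it is a barrier of 19.4 kcal/mol in free energy (low modes after Grimme, 1 atm) above the complex of the two partners at ωB97M-V/def2-TZVP//B3LYP-D3(BJ)/def2-SVP in the gas phase. For this quantity, the blind forecast of 19.0 kcal/mol for the barrier in free energy (low modes after Grimme, 1 atm) above the complex of the two partners at ωB97M-V/def2-TZVP//B3LYP-D3(BJ)/def2-SVP in the gas phase came out 0.4 kcal/mol too low, which counts as a hit.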